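I start with the frontier orbitals of the two molecules in `O=[N+]([O-])c1cccc([C:6]#[CH:9])c1.C[S:2][OH:3]>>C[S@@:2]([C:6](c1cccc([N+](=O)[O-])c1)=[CH2:9])=[O:3]`, where partner A is `[CH:9]#[C:6]c1cccc([N+](=O)[O-])c1`, which bears C6 and C9, and partner B is `C[S:2][OH:3]`, which bears S2, O3 and H3. Partner A has the HOMO of partner A at -7.2 eV at B3LYP-D3(BJ)/def2-SVP and the LUMO of partner A at -2.7 eV at B3LYP-D3(BJ)/def2-SVP. Partner B has the HOMO of partner B at -6.1 eV at B3LYP-D3(BJ)/def2-SVP and the LUMO of partner B at -0.1 eV at B3LYP-D3(BJ)/def2-SVP. Which filled orbital sits closer to which empty one? The gap from the HOMO of partner A to the LUMO of partner B at B3LYP-D3(BJ)/def2-SVP, 7.1 eV, is larger than the gap from the HOMO of partner B to the LUMO of partner A at B3LYP-D3(BJ)/def2-SVP, 3.4 eV. That tells me which pairing to keep in mind, and I will check it against the charges once I reach the transition state.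

Now the drawing. As drawn, from left to right, this step is a syn addition of a sulfenic acid to an alkyne over five centres, giving the vinyl sulfoxide.

On partner A, C6 carries the benzene ring and C9 is the end carbon of the alkyne. The nitro group stands meta to the alkyne on that ring. On partner B, S2 carries a methyl group and O3, and O3 carries H3. Three bonds are in play: C6-S2 forms, C9-H3 forms and O3-H3 breaks. In the product, C6 and C9 are joined by a double bond, and S2 has kept both its methyl group and O3, with S2-O3 going from a single to a double bond as drawn. What I want to know is how these three changes share out at the saddle point. Does the hydrogen travel while the sulfur is still a good distance from carbon? And how much does the whole thing cost?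

The optimised saddle point shows C9-H3 at 1.46 Å and C6-S2 at 2.38 Å and O3-H3 at 1.15 Å at the transition state. For scale, partner B starts with an O3-H3 distance of 0.97 Å at the reactant end of the path, and the product has a C9-H3 distance of 1.09 Å at the product end of the path and a C6-S2 distance of 1.84 Å.

Lengths alone leave me unsure how far each bond has come, so I turn to bond orders. By bond order is meant the Wiberg bond order in the IAO basis, by charge the IAO charge, at B3LYP-D3(BJ)/def2-SVP. C6-S2 stands at 44% of its change in bond order at the transition state. C9-H3 stands at 37% of its change in bond order, and O3-H3 stands at 37% of its change in bond order. O3-H3 and C9-H3 are about equally far along at the transition state, and along the path O3-H3 and C9-H3 change together. The three forming and breaking bonds have made 39% of their change in bond order on average at the transition state, and this is an early transition state. The path has a single stage.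

What is actually moving at the top of the climb? The structure has a single imaginary frequency of 788i cm-1. C9-H3 makes up 56% of the stretching of the three forming and breaking bonds in the imaginary mode, and O3-H3 makes up 43% of the stretching of the three forming and breaking bonds in the imaginary mode. C6-S2 makes up 2% of the stretching of the three forming and breaking bonds in the imaginary mode.

Which partner gives electrons? Partner B has given up 0.19 e of charge at the transition state, and partner A has taken up 0.19 e of charge at the transition state. Atom by atom, the sulfur has 0.33 e on S2 at the reactant end of the path against 0.62 e on S2 at the transition state. The end carbon has -0.21 e on C9 at the reactant end of the path against -0.33 e on C9 at the transition state.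

Now the cost. Barriers are counted from the separated molecules; unless something else is named they are given in electronic energy, in the gas phase, at ωB97M-V/def2-TZVP//B3LYP-D3(BJ)/def2-SVP. For this step the calculation gives a barrier above the separated molecules, in electronic energy at ωB97M-V/def2-TZVP//B3LYP-D3(BJ)/def2-SVP in the gas phase that comes to 12.3 kcal/mol. And where does the step end? The computed end point is a reaction energy of -31.4 kcal/mol between the separate, relaxed molecules of the two sides, in electronic energy at ωB97M-V/def2-TZVP//B3LYP-D3(BJ)/def2-SVP in the gas phase.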